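The reactant `[H]/N=[C:5]1\[C-:3](O)[C@@H:6](C)[NH2+:4]1` is a ring of four atoms: C5, C3, C6 and N4. C5 carries an imine nitrogen outside the ring, joined to it by a double bond. C3 carries a hydroxyl group and is drawn with a negative formal charge. C6 carries a methyl group and one hydrogen. N4 carries two hydrogens and is drawn with a positive formal charge; it sits between C5 and C6.

The product `[H]/N=[C:5](\[C:3](O)=[CH:6]\C)[NH2:4]` is an open chain. The ring is gone, and N4 remains attached to C5 alone, now as a neutral amino group. Both formal charges have vanished in the drawing.

Which bonds must change to get from one drawing to the other? N4-C6 breaks. C3-C6 rises to a double bond, so that the hydroxyl group and the methyl group end up on the two ends of an alkene. All four reacting atoms are the atoms of the ring itself, and they form a ring of four atoms in the transition state as well.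

That leaves several things open. How does N4-C6 stand near the start of the stretch in which the bonds change, and what is the energy there? Where on that stretch does the transition state lie? How high is the barrier? Does the path pass through one stage or through several? And how does N4-C6 stand near the product end?

Two conventions are needed to follow the path. For the bonds, by bond order is meant the Wiberg bond order in the IAO basis, by charge the IAO charge. For the energies, what follows is electronic energy at B3LYP-D3(BJ)/def2-SVP in the gas phase wherever nothing else is named, with each barrier counted from the minimum at the reactant end of the path.

The place to look in the molecule is the link between the ammonium nitrogen and the carbon that bears the methyl group. The calculation finds that at 3% of the stretch of the path in which the bonds change the electronic energy at B3LYP-D3(BJ)/def2-SVP in the gas phase is 6.5 kcal/mol above the minimum at the reactant end of the path, with N4-C6 at 1.63 Å (bond order 0.85).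

The next question is where the top of the path lies. According to the calculation, the transition state lies at 31% of the stretch of the path in which the bonds change. Judged by how far the bond changes have come, the transition state is early.

How high is that top? The calculation gives a barrier of 12.0 kcal/mol in electronic energy above the minimum at the reactant end of the path at B3LYP-D3(BJ)/def2-SVP in the gas phase. Single-point energies on the same geometries give a barrier of 14.0 kcal/mol in electronic energy above the minimum at the reactant end of the path at ωB97M-V/def2-TZVP//B3LYP-D3(BJ)/def2-SVP in the gas phase.

How does the breaking bond stand relative to that top? In the calculation, N4-C6 reaches half of its change at 41% of the stretch of the path in which the bonds change.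

Is there any resting place between the ring and the chain? The calculation finds that the path runs in one stage.

What remains is the product end, where nitrogen and carbon are drawn as separate ends of the chain. The same pair of atoms is the thing to watch, along with the energy of the opened molecule. There the calculation shows that at 94% of the stretch of the path in which the bonds change the electronic energy at B3LYP-D3(BJ)/def2-SVP in the gas phase is -15.7 kcal/mol above the minimum at the reactant end of the path, with N4-C6 at 2.33 Å (bond order 0.07).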